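`CC(C)(C)O[C@@:9]1(C)[CH2:5][CH:8]=[N:7]1>>CC(C)(C)O/[C:9](C)=[N:7]/[CH:8]=[CH2:5]`

`C[C@@:9]1(c2ccncc2)[CH2:5][CH:8]=[N:7]1>>C/[C:9](c1ccncc1)=[N:7]\[CH:8]=[CH2:5]`

Each of the two reactions drawn here, read from left to right, is a four-electron ring opening of a 1-azetine.

Both reactions share one core. Each reactant holds a four-membered ring of three carbons and one nitrogen. Going round the ring, the methylene carbon C5 is bonded to C8, C8 carries one hydrogen and a double bond to N7, and N7 is bonded to C9, a carbon with four single bonds that closes the ring to C5. C9 bears a methyl group in both members. One ring bond, C5-C9, breaks, and no bond forms between atoms that were unbonded. In the same step C8-N7 drops to a single bond, C5-C8 rises to a double bond, and N7-C9 rises to a double bond as well. One group differs between the two reactions, and it sits on C9, an atom that loses a bond. In the tert-butoxy member this group is joined to C9 through its oxygen; in the 4-pyridyl member it is joined to C9 through the ring carbon opposite the pyridine nitrogen. Each product is an open chain in which C9 keeps the methyl group and the varied group, and N7 carries a vinyl group made up of C8 and C5.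

A gap is called only where it is larger than 1.0 kcal/mol; the energies at both levels rest on the geometries optimised at B3LYP-D3(BJ)/def2-SVP; the numbers compared are electronic energies in the gas phase; for either member a barrier is the height above the reactant at its lowest located minimum.

At B3LYP/def2-SVP the calculation gives 20.2 kcal/mol for the tert-butoxy member and 31.7 kcal/mol for the 4-pyridyl member, a gap of 11.5 kcal/mol with the tert-butoxy member as the lower.

At B3LYP-D3(BJ)/def2-SVP, the tert-butoxy member has a barrier of 20.3 kcal/mol and the 4-pyridyl member one of 31.6 kcal/mol; the tert-butoxy member's is the lower by 11.3 kcal/mol.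

Going from B3LYP/def2-SVP to B3LYP-D3(BJ)/def2-SVP, the barrier of the tert-butoxy member moves by +0.1 kcal/mol, that of the 4-pyridyl member by -0.1 kcal/mol; with its sign, as the 4-pyridyl member's barrier less the tert-butoxy member's, the gap reads +11.5 kcal/mol and then +11.3 kcal/mol: a move of 0.2 kcal/mol.

Taking the counted pairs of the class together, 399 pairs of 336 reactions, the sizes of the moves have these medians: 0.3 kcal/mol for a barrier, 0.2 kcal/mol for a gap; for eight of ten gaps the move is 0.8 kcal/mol or less; 266 of the pairs have a gap that is called at B3LYP/def2-SVP: at B3LYP-D3(BJ)/def2-SVP the order is kept in 254 of these, turned round in none and too close to call in 12; this pair is among those counted.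

When a further pair of the class is taken up, the gap at B3LYP/def2-SVP stands for the gap at B3LYP-D3(BJ)/def2-SVP, give or take 0.8 kcal/mol in eight cases of ten; a single barrier moves further, though by less than twice as much: 0.3 kcal/mol in the median against 0.2 kcal/mol; these numbers leave aside how near either level comes to the truth.

With 0.2 kcal/mol, the move of this pair's gap lies within the allowance of 0.8 kcal/mol; the pair's order holds: the tert-butoxy member has the lower barrier at B3LYP/def2-SVP and at B3LYP-D3(BJ)/def2-SVP.

How often such an estimate holds was counted on some computed cases of the class; for further cases it may hold less often.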